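In `C=[C:3]1O[CH:4]=[N:2][CH2:6]1>>C=[C:3]1O[CH:4]1[N:2]=[CH2:6]`, C3-C4 has to be made and C6-C3 has to be broken. In this step a carbon-carbon bond forms, a carbon-carbon bond breaks, a carbon-nitrogen single bond becomes a double bond and a carbon-nitrogen double bond becomes a single bond; the steps of its class, steps that start from one molecule, taken from two public data sets and computed anew, all share this pattern of bonds between the same elements. For the class it counts which bonds change and which of them share an atom, nothing else in the molecule; no member has more than 10 non-hydrogen atoms.

The reactant is a five-membered ring of C3, one oxygen, C4, N2 and C6. C3 carries a methylene group outside the ring by a double bond, and it is bonded to the ring oxygen and to C6. C4 carries one hydrogen, is bonded to that same oxygen, and is joined to N2 by a double bond. N2 has no hydrogen, and its other neighbour is C6, a ring methylene carbon with two hydrogens. C3 and C4 have no bond to each other in the reactant. C6-C3 breaks, and C6-N2 rises to a double bond. C4-N2 drops to a single bond, and C3-C4 forms, a new bond between two carbons that share the oxygen as a neighbour. At the saddle point the reacting atoms C3, C4, N2 and C6 form a ring of four atoms. New in the product is a three-membered ring of C3, C4 and the oxygen. In that ring C3 bears the outer methylene group and C4 bears one hydrogen and N2, while N2 has C6 as its partner in a double bond, and C6 is a methylene end.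

In this class one molecule passes through the saddle point; level, geometries and harmonic frequencies: B3LYP-D3(BJ)/def2-SVP; an ideal gas, 298.15 K, 1 atm; barriers count from the minimum at the reactant end of the path. To the electronic barrier are added the changes in zero-point energy and thermal enthalpy and the entropy term, which is minus the temperature times the change in entropy. In free energy the barrier of this step reads 91.0 kcal/mol, in electronic energy 95.4 kcal/mol: they differ by the correction, -4.4 kcal/mol. Taken alone the entropy term amounts to -0.9 kcal/mol; with one molecule, translation is kept and rotation nearly so, and what changes is vibration. Among 139 steps of this class the correction runs from -4.0 kcal/mol to -0.6 kcal/mol in four cases of five, with -2.2 kcal/mol as its median; the step told here lies under that range. For a further step of the class: its electronic barrier less 2.2 kcal/mol, margin 1.8 kcal/mol: enough in at least four of five counted steps. On this step the rule predicts 93.2 kcal/mol, the calculation finds 91.0 kcal/mol, 2.2 kcal/mol away, outside the margin.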